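`C1C[C:2](=[O+:4][O-:9])C1.FC(F)CC[SH:3]`

We start on the board with the bonds that have to change: C2-S3 forms, O9-H3 forms, and S3-H3 breaks. Here is the step as drawn: `C1C[C:2](=[O+:4][O-:9])C1.FC(F)CC[SH:3]>>FC(F)CC[S:3][C:2]1([O:4][OH:9])CCC1`. The step drawn here, read from left to right, is an addition of the S-H bond of a single thiol molecule across a carbonyl oxide, computed in the gas phase.

Let us take the left side atom by atom. In `[O-:9][O+:4]=[C:2]1CCC1`, C2 is a member of a four-membered ring of carbons and carries a double bond to O4. O4 bears a formal positive charge and is joined to O9, which bears a formal negative charge. In `FC(F)CC[SH:3]`, S3 carries H3 on one side and, on the other, a chain of three carbons that ends in a difluoromethyl group.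

Now the right side, `[OH:9][O:4][C:2]1([S:3]CCC(F)F)CCC1`. Here C2 is bonded to S3 and O4 and keeps its place in the four-membered ring. C2-O4 drops to a single bond. The chain of atoms runs from C2 through O4 and O9 to H3, and the formal charges are gone. So H3 has left S3 for O9, and S3 is now bonded to C2.

Now to the calculation: the level is B3LYP-D3(BJ)/def2-SVP in the gas phase, the energies are given in electronic energy and a barrier is counted from the complex of the two partners, unless something else is named. By bond order is meant the Wiberg bond order in the IAO basis, by charge the IAO charge.

Put the pen on C2, S3, H3 and O9: 1% of the way along the stretch of the path in which the bonds change, the electronic energy at B3LYP-D3(BJ)/def2-SVP in the gas phase lies 0.7 kcal/mol above the complex of the two partners; C2-S3 measures 2.91 Å (bond order 0.09), O9-H3 measures 1.85 Å (0.10), S3-H3 measures 1.39 Å (0.87).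

Where does the transition state lie? The transition state is reached at 25% of the stretch of the path in which the bonds change. How high does it stand? The climb comes out as a 1.4 kcal/mol barrier at B3LYP-D3(BJ)/def2-SVP in the gas phase, in electronic energy, above the complex of the two partners. Beside it stands a 3.4 kcal/mol barrier at ωB97M-V/def2-TZVP//B3LYP-D3(BJ)/def2-SVP in the gas phase, in electronic energy, above the complex of the two partners.

How far have the three forming and breaking bonds come at the transition state? The three forming and breaking bonds have made 19% of their change in bond order at the transition state, on average: by that measure (under 40% early, over 60% late) it is early; where it lies on the way, in per cent of the stretch, is another measure. And O9-H3 against S3-H3 at that same point? At the transition state, O9-H3 and S3-H3 are about equally far along.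

Along the path the bonds change in one stage. Do O9-H3 and S3-H3 change together or one after the other? Along the path O9-H3 and S3-H3 change together. At which point of the stretch has each of them made half of its change? O9-H3 has made half of its change by 37% of the stretch of the path in which the bonds change, and S3-H3 has made half of its change by 37% of that stretch. And C2-S3, at which point of the stretch has it made half of its change? C2-S3 has made half of its change by 41% of that stretch.

Back to C2, S3, H3 and O9 on the board: 96% of the way along the stretch of the path in which the bonds change, the electronic energy at B3LYP-D3(BJ)/def2-SVP in the gas phase lies 30.1 kcal/mol below the complex of the two partners; C2-S3 measures 1.98 Å (bond order 0.88), O9-H3 measures 0.99 Å (0.78), S3-H3 measures 2.17 Å (0.11).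

The point at 96% of that stretch is not the path's end: its energy stands 5.0 kcal/mol above the minimum at the product end of the path. The calculation gives a reaction energy of -35.1 kcal/mol at B3LYP-D3(BJ)/def2-SVP in the gas phase, in electronic energy, between the minima at the two ends of the path.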